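The hydrogen member: `C[N+:8](=[CH2:9])[CH2-:6].N#CC[CH:4]=[CH2:1]>>C[N:8]1[CH2:9][CH2:1][C@@H:4](CC#N)[CH2:6]1`

The vinyl member: `C=C/[CH:9]=[N+:8](/C)[CH2-:6].N#CC[CH:4]=[CH2:1]>>C=C[C@@H:9]1[N:8](C)[CH2:6][C@@H:4](CC#N)[CH2:1]1`

The pair shown is made of two reactions of a single class: each time, from left to right as drawn, a 1,3-dipolar cycloaddition of an azomethine ylide to an alkene.

In both reactions the alkene is the same, with C1 and C4 as its double-bond carbons and a cyanomethyl group on C4, and in both the ylide carries a methyl group on N8. On the left-hand side of each reaction stand two separate molecules: the alkene and the azomethine ylide, which has C9 double-bonded to N8, a positive formal charge on N8 and a negative one on C6. On the right-hand side stands one neutral molecule, built on a five-membered ring of N8, C9, C1, C4 and C6. The right-hand side has two bonds that the left-hand side lacks: C9-C1 and C6-C4. C9-N8 drops to a single bond, and C1-C4 drops to a single bond. The formal charges on N8 and C6 are gone. The one group that changes stands on C9: a hydrogen in the hydrogen member, a vinyl group in the vinyl member. On the left-hand side C9 is the carbon of the C9-N8 double bond; on the right-hand side it is a ring carbon joined to N8 and C1. The group therefore sits directly on an atom whose bonds change, on each side. The right-hand side of the hydrogen member has one stereocentre, at C4; that of the vinyl member has two, at C4 and C9.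

A reaction energy is, for both members, the difference between the separate, relaxed molecules of the two sides, left-hand side subtracted from right-hand side; the four reaction energies are electronic energies, computed for the gas phase; reaction energies are ranked with their signs, the more negative being the lower, and not ranked at 1.0 kcal/mol or less apart; the structures of reactants and products were optimised once, at B3LYP-D3(BJ)/def2-SVP, and both levels use them.

For the reaction energy at M06-2X/def2-TZVP the calculation returns -72.4 kcal/mol for the hydrogen member and -64.6 kcal/mol for the vinyl member; the two differ by 7.8 kcal/mol, with the hydrogen member the lower.

The hydrogen member has a reaction energy of -75.8 kcal/mol at ωB97M-V/def2-TZVP, the vinyl member one of -69.8 kcal/mol, so that the hydrogen member lies 6.0 kcal/mol lower.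

The difference, the vinyl member's reaction energy less the hydrogen member's, is itself a reaction energy: that of a formal exchange, the vinyl member's reaction run forwards and the hydrogen member's run backwards.

As the level changes, the hydrogen member's reaction energy shifts by -3.4 kcal/mol, the vinyl member's by -5.2 kcal/mol; the difference was +7.8 kcal/mol and becomes +6.0 kcal/mol: a change of 1.8 kcal/mol.

In this class, where 603 pairs of 487 reactions are counted, one reaction energy shifts by 4.4 kcal/mol and a pair's difference by 0.3 kcal/mol (median sizes); in eight pairs out of ten the difference changes by 0.7 kcal/mol at most; of 473 pairs with a lower member at M06-2X/def2-TZVP, that member is still the lower at ωB97M-V/def2-TZVP in 445, the other one in none, and the call is too close in 28; this pair was itself counted for the class.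

In the case of one more pair from this class, no correction is applied: the difference at M06-2X/def2-TZVP is taken over at ωB97M-V/def2-TZVP, and eight times out of ten that misses by 0.7 kcal/mol or less; the ranking is kept in 445 of 473 ranked pairs; for a single reaction energy the median shift is 4.4 kcal/mol: at least twice a difference's 0.3 kcal/mol; what is measured is the change of level, not the error of either level.

Held against that rule, this pair's difference changes by 1.8 kcal/mol, outside the rule's 0.7 kcal/mol; the ranking is the same both times: the hydrogen member lies lower at M06-2X/def2-TZVP and at ωB97M-V/def2-TZVP.

How often such an estimate holds was counted on some computed cases of the class; for further cases it may hold less often.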